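On the reacting atoms of `O=[C:2]1[CH2:5][C@@:6](c2ccccc2)(c2ccc(F)cc2)[O:8]1>>O=[C:2]=[O:8].Fc1ccc([C:6](c2ccccc2)=[CH2:5])cc1`, C6 carries a phenyl group and a para-fluorophenyl group, C5 carries two hydrogens, and C2 carries a carbonyl oxygen outside the ring. As drawn, from left to right, this step is a loss of carbon dioxide from a beta-lactone ([2+2] cycloreversion to an alkene).

How is the reactant built? Its ring runs from C2 to C5, on to C6, on to O8 and back to C2, four atoms in all. C2 is the carbon of the ester group, bonded to the carbonyl oxygen, to the ring oxygen O8 and to C5. C6 has no hydrogen: its four bonds go to O8, to C5 and to the two aryl rings. These four groups all differ, and C6 is a stereocentre as drawn. The fluorine stands on one aryl ring only, on the carbon para to the bond to C6.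

Which bonds change? Two ring bonds break, C5-C2 and C6-O8, and they lie on opposite sides of the ring. The two remaining ring bonds stay in place: C5-C6 rises to a double bond, and O8-C2 rises to a double bond. The carbon-hydrogen bonds of C5, the aryl rings and the fluorine take no part in these changes.

What stands on the right? There are two molecules in place of one. In `O=[C:2]=[O:8]`, C2 bears two double bonds to oxygen, one of them to O8. In `[CH2:5]=[C:6](c1ccccc1)c1ccc(F)cc1`, the new double bond joins C5, now a methylene end, to C6, which bears both aryl rings and is no longer a stereocentre.

Barriers from the reactant at its lowest located minimum, in electronic energy, in the gas phase, on geometries optimised at B3LYP-D3(BJ)/def2-SVP.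

+0.2 kcal/mol: by so much this step's barrier moves from M06-2X/def2-TZVP, 33.8 kcal/mol, to ωB97M-V/def2-TZVP, 34.0 kcal/mol. Eight of ten of the 166 steps of its class computed alike show a move between -1.2 kcal/mol and 0.0 kcal/mol, with a median of -0.6 kcal/mol: this step lies over the upper end of that span. What to allow for on a next step of this class computed alike: 0.6 kcal/mol around the barrier at M06-2X/def2-TZVP with the class's median added, as in eight of ten or more of these steps. Tried on this step: 33.2 kcal/mol expected, 34.0 kcal/mol found at ωB97M-V/def2-TZVP: off by 0.8 kcal/mol, outside the allowance.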